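Let us begin with the structures on the board: `Cl[C:11]1=[CH:10][CH:1]=[CH:12][CH2:3][CH2:4]1.O=C1OC(=O)[CH:7]=[CH:9]1>>Cl[c:11]1[cH:10][cH:1][cH:12][cH:3][cH:4]1.O=C1OC(=O)[CH2:7][CH2:9]1`. Partner A is `Cl[C:11]1=[CH:10][CH:1]=[CH:12][CH2:3][CH2:4]1`, which bears C1, C3, C4, H4, C10, C11, C12 and H3, and partner B is `O=C1[CH:9]=[CH:7]C(=O)O1`, which bears C7 and C9. On partner A, the neighbouring ring carbons C3 and C4 each carry a hydrogen that has to leave, H3 on C3 and H4 on C4. C4 is bonded to C11, which bears the chlorine and is double-bonded to C10. C3 is bonded to C12, which is double-bonded to C1. On partner B, C7 and C9 are the two carbons of the double bond, and each is bonded to a carbonyl carbon.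

The step drawn here, read from left to right, is a transfer of two hydrogens from a dihydroarene to an alkene, drawn as one step.

The drawing asks for two new bonds, H3-C9 and H4-C7, and two bonds to break, H3-C3 and C4-H4. That leaves several questions for us. Is there an intermediate on the way? Where do the two hydrogens stand at the saddle point? Which partner gives electrons? How high is the barrier, and where does the step end?

Take the intermediate question now: the path runs in one stage. The optimised saddle point has lengths of 1.43 Å for H3-C9 and 1.53 Å for H4-C7 and 1.32 Å for H3-C3 and 1.26 Å for C4-H4 at the transition state.

How far has each bond come? The charges are IAO charges and the bond orders are of Wiberg's kind, in the IAO basis, at B3LYP-D3(BJ)/def2-SVP. On average the four forming and breaking bonds stand at 40% of their change in bond order at the transition state, and the saddle point is early. Tracing H3 from C3 across to C9, H3-C3 and H3-C9 are about equally far along at the transition state. For the other hydrogen, at the transition state, C4-H4 and H4-C7 are about equally far along. How evenly do the four bonds share the change? The step has a synchronicity of 0.93 at the transition state.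

Now the electrons. Looking at the frontier orbitals of the two molecules, the gap from the HOMO of partner A to the LUMO of partner B at B3LYP-D3(BJ)/def2-SVP, 2.6 eV, is smaller than the gap from the HOMO of partner B to the LUMO of partner A at B3LYP-D3(BJ)/def2-SVP, 7.3 eV. Turning to the charges, partner A has given up 0.26 e of charge at the transition state, and partner B has taken up 0.26 e of charge at the transition state.

That brings us to the energy. What follows is free energy (harmonic, 1 M) at ωB97M-V/def2-TZVP on geometries from B3LYP-D3(BJ)/def2-SVP in the gas phase wherever nothing else is named, with each barrier counted from the separated molecules. The climb comes out as a barrier in free energy (harmonic, 1 M) above the separated molecules at ωB97M-V/def2-TZVP//B3LYP-D3(BJ)/def2-SVP in the gas phase that comes to 36.5 kcal/mol. And the end of the step? Here we arrive at a reaction energy of -36.3 kcal/mol in free energy (harmonic, 1 M) between the separate, relaxed molecules of the two sides at ωB97M-V/def2-TZVP//B3LYP-D3(BJ)/def2-SVP in the gas phase.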